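The step `CO[C:3]([O:1][CH2:5][C:7](C1OCCO1)=[CH2:4])=[S:9]>>CO[C:3](=[O:1])[S:9][CH2:4][C:7](C1OCCO1)=[CH2:5]` requires one new bond, S9-C4, and the loss of one bond, O1-C5. The step drawn here, read from left to right, is a [3,3] rearrangement of an O-allylic thiono compound to the S-allylic thiolo compound, drawn as one step. The reactant, `[CH2:4]=[C:7]([CH2:5][O:1][C:3](=[S:9])OC)C1OCCO1`, is built around C3, a carbon that bears a methoxy group, a double bond to S9 and a single bond to O1. O1 is bonded in turn to the methylene carbon C5, and C5 is bonded to C7. C7 is an alkene carbon with a double bond to the terminal methylene carbon C4. Its third substituent is a saturated five-membered ring of two oxygens and three carbons, attached through the ring carbon that lies between the two oxygens. In the product, `[CH2:5]=[C:7]([CH2:4][S:9][C:3](=[O:1])OC)C1OCCO1`, S9 is a divalent sulfur with single bonds to C3 and C4, and O1 is a carbonyl oxygen with C3 as its sole partner. C3-O1 rises to a double bond, and S9-C3 drops to a single bond. On the carbon side of the new bond, C7-C4 drops to a single bond, and C5-C7 rises to a double bond. C5 is now the terminal methylene carbon of the alkene, and C4 is the methylene carbon bonded to sulfur. The energies are electronic, in the gas phase; both levels are run on one set of geometries, from B3LYP-D3(BJ)/def2-SVP; each reaction energy is taken between the reactant and the product, each at its lowest located minimum. From M06-2X/def2-TZVP to ωB97M-V/def2-TZVP this step's reaction energy goes from -14.1 kcal/mol to -15.2 kcal/mol; the shift is -1.1 kcal/mol. In this class, with 344 steps counted, the median shift is -1.4 kcal/mol, with eight of ten between -1.8 kcal/mol and -1.1 kcal/mol; this step, one of those counted, lies at the upper end of that span. With a further step of this class in hand, the class's rule gives that step's reaction energy at ωB97M-V/def2-TZVP as the one at M06-2X/def2-TZVP less 1.4 kcal/mol; 0.4 kcal/mol is the margin, that span's farthest reach from its median; the margin tells how well the one level can stand in for the other in this class, not how accurate either is. For this step the rule yields -14.1 kcal/mol less 1.4 kcal/mol, that is -15.5 kcal/mol; the calculation at ωB97M-V/def2-TZVP has -15.2 kcal/mol, 0.3 kcal/mol away, inside the margin.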